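How far along its path does the saddle point of the step below lie, and where does that place the step among the others of its class?

At the reactant end of the path, before any bond has started to change, the atoms stand as on the left of `C[SiH:6](C)[CH2:7][C:5](c1ccncc1)=[O:8]>>C[SiH:6](C)[O:8][C:5](c1ccncc1)=[CH2:7]`. The molecule at this end is the ketone `C[SiH:6](C)[CH2:7][C:5](c1ccncc1)=[O:8]`. Its carbonyl carbon C5 is double-bonded to O8 and singly bonded to two carbons: the methylene carbon C7 and a carbon of a pyridine ring. That ring has six atoms, five carbons and one nitrogen, and the nitrogen stands opposite the ring carbon attached to C5. C7 carries two hydrogens and is bonded to Si6. Si6 bears two methyl groups and one hydrogen, and its fourth bond goes to C7. In this molecule Si6 and O8 share no bond; each is attached to the chain through a different end of the C7-C5-O8 unit.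

The step drawn here, read from left to right, is a 1,3-shift of a silyl group from carbon to oxygen.

Four atoms take part in the change: Si6, C7, C5 and O8. The new Si6-O8 bond forms, and Si6-C7 breaks. One bond forms and one breaks, and the two bonds between them change order. C7-C5 rises to a double bond. C5-O8 drops to a single bond. The molecule at the product end is the silyl enol ether `C[SiH:6](C)[O:8][C:5](c1ccncc1)=[CH2:7]`. In it O8 links C5 to Si6, and C7 has become a methylene end, double-bonded to C5 and still carrying its two hydrogens. The groups on the reacting atoms travel with them: the two methyl groups and the hydrogen remain on Si6, and the pyridine ring remains on C5. The silicon thus changes its partner from carbon to oxygen, while the carbon skeleton of the chain stays in one piece.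

Counted from the minimum at the reactant end of the path, the energies are electronic, at B3LYP-D3(BJ)/def2-SVP in the gas phase; how far a bond has come is measured by the share made of its change in Wiberg bond order from end to end of the path. 33.8 kcal/mol up to the saddle point, -6.7 kcal/mol from end to end of the path. The saddle point has Si6-O8 at 1.97 Å (bond order 0.41) and Si6-C7 at 2.29 Å (bond order 0.37). At the saddle point the two forming and breaking bonds have come 55% of their way on the mean; its class, 56 steps computed alike, has a median of 54%, with eight of ten from 52% to 55%: this step lies at the upper edge of that span, within a point of its end. These steps split at their median reaction energy, -7.7 kcal/mol: the more downhill half has its saddle points at a median of 54%, the other half at 54%: within a point of each other: in this class the two halves do not part; this step is of the less downhill half. Beside two other classes computed alike, from the most downhill on, each with its median reaction energy and the median of how far the bonds have come at its saddle points: 83 steps of the kind an addition of a singlet carbene to an alkyne (a cyclopropene forms): -66.5 kcal/mol, 25%; this step's own class, 56 steps: -7.7 kcal/mol, 54%; 30 steps of the kind a four-centre elimination of a hydrogen halide: +14.2 kcal/mol, 50%. On a next step of this step's class allow for 2 points to either side of the class's median: eight of ten or more of its steps lie within that.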